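Let's begin with the drawn reactant, `C[O:6][C@@:5]1(CC2CCCC2)[N:2]=[N:9]1`. C5 carries two groups: a methoxy group, attached through O6, and a cyclopentylmethyl group, whose methylene carbon links C5 to a five-membered carbon ring. C5 is also a member of a three-membered ring with N2 and N9, and those two nitrogens share a double bond.

Now write out the whole step: `C[O:6][C@@:5]1(CC2CCCC2)[N:2]=[N:9]1>>C[O:6][C:5]CC1CCCC1.[N:2]#[N:9]`. As drawn, from left to right, this step is a loss of dinitrogen from a diazirine to a carbene.

What must change? You can read that off the drawing. Two bonds break, C5-N2 and C5-N9. N2-N9 goes from the double bond of the ring to the triple bond of dinitrogen. C5 stays bound to O6 and to the methylene carbon.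

So how high is the saddle point between these two ends? And what do you mean when you say "the barrier"? One saddle point can carry several correct numbers, so let's take them in turn. Here is our convention: unless something else is named, an energy here is an electronic energy at ωB97M-V/def2-TZVP on geometries from B3LYP-D3(BJ)/def2-SVP in the gas phase, and a barrier is counted from the reactant at its lowest located minimum. On that footing, this step has a 29.8 kcal/mol barrier in electronic energy above the reactant at its lowest located minimum at ωB97M-V/def2-TZVP//B3LYP-D3(BJ)/def2-SVP in the gas phase.

Now go through the kinds of energy. Zero-point energy is the vibrational energy that a molecule keeps even in its lowest vibrational state. With that term included, the step has a 28.0 kcal/mol barrier in electronic energy with zero-point energy above the reactant at its lowest located minimum at ωB97M-V/def2-TZVP//B3LYP-D3(BJ)/def2-SVP in the gas phase.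

What about enthalpy? Here you find a 28.0 kcal/mol barrier in enthalpy above the reactant at its lowest located minimum at ωB97M-V/def2-TZVP//B3LYP-D3(BJ)/def2-SVP in the gas phase.

And free energy? The calculation places the step at a 29.5 kcal/mol barrier in free energy (harmonic, 1 atm) above the reactant at its lowest located minimum at ωB97M-V/def2-TZVP//B3LYP-D3(BJ)/def2-SVP in the gas phase.

Does the treatment of low modes matter? With that treatment, the step has a 28.5 kcal/mol barrier in free energy (low modes after Grimme, 1 atm) above the reactant at its lowest located minimum at ωB97M-V/def2-TZVP//B3LYP-D3(BJ)/def2-SVP in the gas phase.

That leaves the standard state. Change it, and the harmonic treatment yields a 29.5 kcal/mol barrier in free energy (harmonic, 1 M) above the reactant at its lowest located minimum at ωB97M-V/def2-TZVP//B3LYP-D3(BJ)/def2-SVP in the gas phase. The Grimme treatment yields a 28.5 kcal/mol barrier in free energy (low modes after Grimme, 1 M) above the reactant at its lowest located minimum at ωB97M-V/def2-TZVP//B3LYP-D3(BJ)/def2-SVP in the gas phase.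

Where does the step lead, then? The step has a reaction energy of 4.2 kcal/mol in electronic energy between the minima at the two ends of the path at B3LYP-D3(BJ)/def2-SVP in the gas phase. It also has a reaction energy of -1.1 kcal/mol in electronic energy between the minima at the two ends of the path at ωB97M-V/def2-TZVP//B3LYP-D3(BJ)/def2-SVP in the gas phase.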